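The 2-methoxyphenyl member is `COc1ccccc1[CH2:3][CH2:4][S@@:7](C)=[O:9]>>COc1ccccc1[CH:3]=[CH2:4].C[S:7][OH:9]`, and the 3-furyl member is `C[S@@:7](=[O:9])[CH2:4][CH2:3]c1ccoc1>>C[S:7][OH:9].c1cc([CH:3]=[CH2:4])co1`. The two reactions shown share their class: either one, taken from left to right as drawn, is a sulfoxide syn elimination.

The one change from the 2-methoxyphenyl member to the 3-furyl member is the group on C3. In the 2-methoxyphenyl member that group is a benzene ring carrying a methoxy group on the ring carbon next to the one bound to C3; in the 3-furyl member it is a five-membered furan ring, with one ring carbon between the ring oxygen and the carbon bound to C3. On the left-hand side of each reaction stands one molecule, a sulfoxide: C3 carries H3, C4 links C3 to S7, and S7 carries a methyl group and O9. On the right-hand side stand two molecules: an alkene, and a molecule in which S7 carries the methyl group and O9 carries the former H3. In both members, H3-O9 is a new bond, H3-C3 and C4-S7 are gone, C3-C4 rises to a double bond, and S7-O9 drops to a single bond. C3 is one of the atoms whose bonds change, so the changed group sits on such an atom, on both sides.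

Reactants and products keep the structures optimised at B3LYP-D3(BJ)/def2-SVP, where their harmonic frequencies are computed as well; lower means further towards the negative; at 1.0 kcal/mol or less apart, two reaction energies are too close to call; both reaction energies are defined alike: the difference between the separate, relaxed molecules of the two sides, with the left-hand side subtracted; only the kind of energy changes; level and medium stay B3LYP-D3(BJ)/def2-SVP and the gas phase; free energy is meant at 298.15 K, with each molecule as an ideal gas at 1 atm; two product molecules have more free motion than the one reactant had, and only the free energy counts that gain of entropy. Taken in electronic energy, the reaction energy is 12.2 kcal/mol in the 2-methoxyphenyl member's case and 9.9 kcal/mol in the 3-furyl member's: a difference of 2.3 kcal/mol, and the 3-furyl member lies lower. The 2-methoxyphenyl member has a reaction energy of -3.5 kcal/mol in free energy, the 3-furyl member one of -5.3 kcal/mol, so that the 3-furyl member lies 1.8 kcal/mol lower. The difference, the 3-furyl member's reaction energy less the 2-methoxyphenyl member's, is what a formal exchange would cost or give: the 3-furyl member's reaction forwards together with the 2-methoxyphenyl member's backwards. The 2-methoxyphenyl member's reaction energy shifts by -15.7 kcal/mol between electronic energy and free energy; the 3-furyl member's shifts by -15.2 kcal/mol: the difference goes from -2.3 kcal/mol to -1.8 kcal/mol, a change of 0.5 kcal/mol. For this class the count runs over 80 pairs, which draw on 76 reactions: a reaction energy shifts by 15.6 kcal/mol in the median, a difference by 0.8 kcal/mol (sizes only); eight in ten differences change by 1.4 kcal/mol at most; 46 pairs can be ranked in electronic energy, and in free energy the ranking is unchanged in 36, reversed in none and lost, as too close, in 10; this pair was itself counted for the class. Looking ahead to the next pair of this class, the difference in electronic energy is kept as the estimate in free energy, with 1.4 kcal/mol either way covering eight cases out of ten; the lower member stays the lower in 36 of 46 pairs that can be ranked; single reaction energies are shifted at least twice as much, 15.6 kcal/mol against 0.8 kcal/mol in the median; whether the harmonic treatment is right in itself, these counts do not say. This pair's own difference changes by 0.5 kcal/mol between the two settings, within the rule's 1.4 kcal/mol; the ranking is the same both times: the 3-furyl member lies lower in electronic energy and in free energy.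

How often such an estimate holds was counted on some computed cases of the class; for further cases it may hold less often.

A basis as small as def2-SVP describes oxidised sulfur poorly. B3LYP-D3(BJ)/def2-SVP puts the electronic reaction energies too low: on the same geometries ωB97M-V/def2-TZVP gives +20.0 kcal/mol for the 2-methoxyphenyl member and +17.1 kcal/mol for the 3-furyl member. In free energy that makes +4.3 kcal/mol for the 2-methoxyphenyl member, which is uphill, not downhill.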